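Question: how high is the barrier for the loss of `[CH2:7]=[O:2]` from `C[C@H:5]1[O:2][CH2:7][C:6]1=[O:9]`, and how does that number move when the level of theory is changed on fixed geometries?

At the saddle point the reacting atoms form a ring of five atoms: C5, O2, C7, C6 and O9. The labelled reaction is `C[C@H:5]1[O:2][CH2:7][C:6]1=[O:9]>>C[C@@H:5]1[O+:9]=[C-:6]1.[O:2]=[CH2:7]`. In the reactant `C[C@H:5]1[O:2][CH2:7][C:6]1=[O:9]` the atoms C5, O2, C7 and C6 make up a four-membered ring, C5 carries a methyl group, and O9 is the carbonyl oxygen on C6. Two ring bonds go: C5-O2 breaks and C7-C6 breaks. This sets O2 and C7 free as one fragment, and O2-C7 rises to a double bond in `[O:2]=[CH2:7]`. What is left holds C5, C6 and O9. Here C5-O9 forms, so a three-membered ring closes, drawn in `C[C@@H:5]1[O+:9]=[C-:6]1` with a positive formal charge on O9 and a negative one on C6.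

The structures say which bonds change; they give no height for the climb. What does the step cost at the level where the geometries were found? Which way, and by how much, does the barrier move at each of the other levels? What is the energy of the two products against the reactant?

For all energies, the level is B3LYP-D3(BJ)/def2-SVP in the gas phase and the energies are given in electronic energy, unless something else is named; a barrier is counted from the minimum at the reactant end of the path. At the geometry's own level the calculation gives a barrier of 85.8 kcal/mol in electronic energy above the minimum at the reactant end of the path at B3LYP-D3(BJ)/def2-SVP in the gas phase. For the two ends of the path it gives a reaction energy of 71.3 kcal/mol in electronic energy between the minima at the two ends of the path at B3LYP-D3(BJ)/def2-SVP in the gas phase.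

Next comes the same functional without its added term, as a single point. The calculation gives a barrier of 86.2 kcal/mol in electronic energy above the minimum at the reactant end of the path at B3LYP/def2-SVP//B3LYP-D3(BJ)/def2-SVP in the gas phase. Against the geometry's own level, going from B3LYP-D3(BJ)/def2-SVP to B3LYP/def2-SVP//B3LYP-D3(BJ)/def2-SVP, in electronic energy in the gas phase, moves the barrier, counted from the minimum at the reactant end of the path, by 0.4 kcal/mol, which counts as about the same. Between the end points it gives a reaction energy of 70.4 kcal/mol in electronic energy between the minima at the two ends of the path at B3LYP/def2-SVP//B3LYP-D3(BJ)/def2-SVP in the gas phase.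

Then the other functional with the other basis set, again as a single point. The calculation gives a barrier of 90.7 kcal/mol in electronic energy above the minimum at the reactant end of the path at M06-2X/def2-TZVP//B3LYP-D3(BJ)/def2-SVP in the gas phase. Between the end points it gives a reaction energy of 67.8 kcal/mol in electronic energy between the minima at the two ends of the path at M06-2X/def2-TZVP//B3LYP-D3(BJ)/def2-SVP in the gas phase. As for the barrier's shift, going from B3LYP-D3(BJ)/def2-SVP to M06-2X/def2-TZVP//B3LYP-D3(BJ)/def2-SVP, in electronic energy in the gas phase, raises the barrier, counted from the minimum at the reactant end of the path, by 4.9 kcal/mol.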